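A: On seeing `C[N:3]([CH2:2][CH:6]=[CH2:1])[C:9](C1CCC1)=[CH2:8]` the forecaster thought of an allyl group moving from nitrogen to carbon in one event. The allyl group hangs on N3 through C2, and the methylene end C8 sits on C9, which also carries the cyclobutyl ring.

B: What do the drawn structures demand?

A: C8-C1 forms and N3-C2 breaks. C9-N3 rises to a double bond and C8-C9 drops to a single bond. In the allyl part C2-C6 rises to a double bond and C6-C1 drops to a single bond. The outcome is `C/[N:3]=[C:9](/C1CCC1)[CH2:8][CH2:1][CH:6]=[CH2:2]`, and the reacting atoms meet in a ring of six atoms, a chair.

B: How did the forecaster get from there to a barrier?

A: The forecaster reasoned that turning the carbon-carbon double bond next to nitrogen into a carbon-nitrogen double bond is a net gain in bond strength. It reasoned that the step should therefore release energy, and that the barrier should lie somewhat under that of the all-carbon analogue. The forecaster thought the methyl group on N3 would help the lone pair push C8 toward C1. The cyclobutyl group was expected to support the developing carbon-nitrogen double bond. Still, the forecaster assumed that a neutral shift of this kind would call for heating, and it guessed its barrier on that ground.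

B: And the geometry at the top?

A: Both partial bonds were expected to be stretched and fairly balanced. The forecaster judged that the breaking bond to nitrogen should be the weaker, polar one, helped along by the lone pair. The forming carbon-carbon bond was expected to be the longer of the two partial bonds. With a release of energy that the forecaster thought moderate, the transition state was expected to be central.

B: Then the geometry. Where does the forming bond stand?

A: The optimised saddle point has C8-C1 at 2.23 Å at the transition state, against C8-C1 at 1.55 Å at the product end of the path. On this distance, the blind forecast of 2.20 Å for C8-C1 at the transition state is 0.03 Å shorter than the calculated value and counts as a hit.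

B: The breaking one?

A: It starts with N3-C2 at 1.46 Å at the reactant end of the path, and the saddle point shows N3-C2 at 2.00 Å at the transition state. The forecast of 2.05 Å for N3-C2 is 0.05 Å longer than the calculated value and counts as a hit.

B: Is it a true saddle point, and what moves in it?

A: It carries a single imaginary frequency of 498i cm-1. Within that mode C8-C1 makes up 45% of the stretching of the two forming and breaking bonds in the imaginary mode, and N3-C2 makes up 55% of the stretching of the two forming and breaking bonds in the imaginary mode. As to the course of the path, the path has a single stage.

B: How far have the bonds come? Say what you count in.

A: A word on definitions: charges are IAO charges and bond orders are Wiberg bond orders in the IAO basis, at B3LYP-D3(BJ)/def2-SVP. The calculation finds a bond order of 0.39 for C8-C1 at the transition state and a bond order of 0.47 for N3-C2. Around the ring stand a bond order of 1.38 for C9-N3, a bond order of 1.39 for C2-C6 and a bond order of 1.46 for C8-C9, and the sixth edge has a bond order of 1.50 for C6-C1.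

B: As progress?

A: C8-C1 stands at 39% of its change in bond order, and N3-C2 stands at 52% of its change in bond order. For the pair, the two forming and breaking bonds have made 46% of their change in bond order on average, with a synchronicity of 0.86 at the transition state. Regarding the place of the saddle point on the path, the blind forecast that the transition state would be central holds: the saddle point is central.

B: Do the charges move?

A: At the methylene end there is C8 with a charge of -0.41 e at the reactant end of the path and then C8 with a charge of -0.30 e at the transition state. Nitrogen goes the other way, N3 with a charge of -0.19 e at the reactant end of the path and N3 with a charge of -0.27 e at the transition state.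

B: Now the energies. What is the convention?

A: Throughout, energies are given in free energy (harmonic, 1 M) at PBE0-D3(BJ)/def2-SVP//B3LYP-D3(BJ)/def2-SVP in the gas phase, unless something else is named, and a barrier is counted from the reactant at its lowest located minimum. The two sides of the step are separated by a reaction energy of -7.7 kcal/mol in free energy (harmonic, 1 M) between the separate, relaxed molecules of the two sides at PBE0-D3(BJ)/def2-SVP//B3LYP-D3(BJ)/def2-SVP in the gas phase.

B: And the climb?

A: The chair saddle point stands for a 37.5 kcal/mol barrier in free energy (harmonic, 1 M) above the reactant at its lowest located minimum at PBE0-D3(BJ)/def2-SVP//B3LYP-D3(BJ)/def2-SVP in the gas phase. Here the blind forecast of 28.0 kcal/mol for the barrier in free energy (harmonic, 1 M) above the reactant at its lowest located minimum at PBE0-D3(BJ)/def2-SVP//B3LYP-D3(BJ)/def2-SVP in the gas phase lies 9.5 kcal/mol under the calculated value.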